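Before any number, what do the structures themselves show? The methoxymethyl member is drawn as `COC(=O)[C:2](C)=[N+:4]=[N-:6].COC[C:9]#[N:1]>>COC[C:9]1=[N:1][N:6]=[N:4][C@:2]1(C)C(=O)OC`, and the 1,3-dioxolan-2-yl member as `COC(=O)[C:2](C)=[N+:4]=[N-:6].C1COC([C:9]#[N:1])O1>>COC(=O)[C@@:2]1(C)[N:4]=[N:6][N:1]=[C:9]1C1OCCO1`. In both, C2 carries a methyl group and an ester group, and C9 belongs to a cyano group. Both drawings close a ring of five atoms: C2-C9 forms and N6-N1 forms. The partner that holds C2 is identical in the two. The one difference is the group on C9, methoxymethyl or 1,3-dioxolan-2-yl, and C9 is an atom that gains a bond: the change stands directly on a reacting atom.

What has to be known? Does this group alter the barrier, and in which direction? Does it touch C2-C9, the bond at its own atom, or does it reach N6-N1 at the other end of the ring? Does it alter where the step ends?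

Any energy needs its terms, and here the level is ωB97M-V/def2-TZVP//B3LYP-D3(BJ)/def2-SVP in the gas phase, energies are told in electronic energy and a barrier is measured from the separated molecules, save where something else is named. In the calculation, going from the 1,3-dioxolan-2-yl member to the methoxymethyl member raises the barrier in electronic energy above the separated molecules at ωB97M-V/def2-TZVP//B3LYP-D3(BJ)/def2-SVP in the gas phase by 3.1 kcal/mol, from 19.4 kcal/mol to 22.5 kcal/mol.

That number says nothing yet about the structures. What do the two transition states look like? In each member the reacting atoms form a ring of five atoms, and the carbonyl group on C2 is s-trans. Bond progress and charges need defining before they can be trusted: the charges are IAO charges and the bond orders are of Wiberg's kind, in the IAO basis, at B3LYP-D3(BJ)/def2-SVP. How far along the path do these structures stand? The transition state is early in both members.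

The changed group sits on C9. The bond to ask about is C2-C9, set beside N6-N1. C2-C9 is further along than N6-N1 at the transition state of the 1,3-dioxolan-2-yl member. And between the members, compared one quantity at a time? The two members are about the same in the share of its change in bond order that C2-C9 has made, the share of its change in bond order that N6-N1 has made, the charge on C2, the charge on N6 and the charge on N1, all at the transition state. On the atom that carries the changed group, the calculation has a charge of 0.04 e on C9 at the transition state of the 1,3-dioxolan-2-yl member and a charge of 0.06 e on C9 at the transition state of the methoxymethyl member.

Where does the step end, once each ring is closed? The reaction energy in electronic energy between the separate, relaxed molecules of the two sides at ωB97M-V/def2-TZVP//B3LYP-D3(BJ)/def2-SVP in the gas phase for the 1,3-dioxolan-2-yl member, -13.1 kcal/mol, is lower than that for the methoxymethyl member, -9.9 kcal/mol.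

A final check concerns the level: does the order of the two barriers stay when the energies come from the level of the geometries? The barrier in electronic energy above the separated molecules at B3LYP-D3(BJ)/def2-SVP in the gas phase for the methoxymethyl member, 18.4 kcal/mol, is higher than that for the 1,3-dioxolan-2-yl member, 15.1 kcal/mol.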